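Let us put one member on the board and read it: `[O:7]=[C:8]([CH2:9]c1ccc(C(F)(F)F)cc1)[N-:1][Cl:5]`. N1 carries the formal negative charge and the chlorine Cl5. Next to it stands the carbonyl carbon C8 with its oxygen O7, and on C8 sits C9, a methylene carbon that bears an aryl ring. The whole step as drawn is `FC(F)(F)c1ccc([CH2:9][C:8](=[O:7])[N-:1][Cl:5])cc1>>FC(F)(F)c1ccc([CH2:9][N:1]=[C:8]=[O:7])cc1.[Cl-:5]`. C9-N1 forms, C9-C8 breaks and N1-Cl5 breaks. Chlorine leaves as chloride, and C8-N1 rises to a double bond. All six members share this change.

What differs is the aryl ring on C9, and the varied groups all sit on that ring, away from the reacting atoms. We have the 4-(trifluoromethyl)phenyl, 4-chlorophenyl, 3,5-difluorophenyl, 4-cyanophenyl, 4-bromophenyl and 4-(methoxycarbonyl)phenyl members. Five of them carry one group on the ring carbon across from C9. Of these five, two carry a halogen there, chlorine or bromine, and three carry a group attached through carbon. The 3,5-difluorophenyl member stands apart, with two fluorines on the ring and none across from C9.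

From these structures the forecaster reasoned that C9 would grow electron-deficient as it moves. It argued that a ring group pulling density away from C9 should raise the barrier. The forecaster judged that the bromo and chloro groups would be the mildest pullers. It expected bromine to sit lowest of all, with chlorine just above it. The forecaster thought that the ester group would come next and that the trifluoromethyl group would stand above it. It reasoned that the two fluorines would combine their pull and place the 3,5-difluorophenyl member above that. The cyano group was expected to give the highest barrier of the six.

We fix the convention now: the level is ωB97M-V/def2-TZVP//B3LYP-D3(BJ)/ma-def2-SVP (with p functions on hydrogen) in a conductor-like polarizable continuum model of water and the energies are given in electronic energy, unless something else is named; a barrier is counted from the reactant at its lowest located minimum; the geometries were optimised in that medium too. As to the ordering of the six barriers, the blind forecast that the barriers would rise in the order the 4-bromophenyl member, the 4-chlorophenyl member, the 4-(methoxycarbonyl)phenyl member, the 4-(trifluoromethyl)phenyl member, the 3,5-difluorophenyl member and the 4-cyanophenyl member stays open: the calculation does not settle it: in rising order of the barrier in electronic energy above the reactant at its lowest located minimum at ωB97M-V/def2-TZVP//B3LYP-D3(BJ)/ma-def2-SVP (with p functions on hydrogen) in a conductor-like polarizable continuum model of water: the 4-chlorophenyl member, 21.7 kcal/mol, and the 4-bromophenyl member, 21.8 kcal/mol, and the 4-(methoxycarbonyl)phenyl member, 22.1 kcal/mol, and the 4-(trifluoromethyl)phenyl member, 22.2 kcal/mol, and the 3,5-difluorophenyl member, 22.5 kcal/mol, and the 4-cyanophenyl member, 22.5 kcal/mol, about the same. On the board we write a range of 0.8 kcal/mol between the lowest and the highest value of the barrier in electronic energy above the reactant at its lowest located minimum at ωB97M-V/def2-TZVP//B3LYP-D3(BJ)/ma-def2-SVP (with p functions on hydrogen) in a conductor-like polarizable continuum model of water in the series. Next to it goes a range of 0.9 kcal/mol between the lowest and the highest value of the barrier in electronic energy above the reactant at its lowest located minimum at B3LYP-D3(BJ)/ma-def2-SVP (with p functions on hydrogen) in a conductor-like polarizable continuum model of water in the series.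

Which quantity moves from member to member along with the barrier? We take them one at a time, and the reaction energy comes up now. In rising order of the reaction energy in electronic energy between the separate, relaxed molecules of the two sides at ωB97M-V/def2-TZVP//B3LYP-D3(BJ)/ma-def2-SVP (with p functions on hydrogen) in a conductor-like polarizable continuum model of water: the 4-chlorophenyl member, -32.5 kcal/mol, and the 4-bromophenyl member, -32.4 kcal/mol, and the 4-(trifluoromethyl)phenyl member, -32.1 kcal/mol, and the 4-(methoxycarbonyl)phenyl member, -32.0 kcal/mol, and the 3,5-difluorophenyl member, -31.7 kcal/mol, and the 4-cyanophenyl member, -31.6 kcal/mol, about the same.

Next we ask how far each drawn bond has come at the transition state. We fix our terms for that: the bond orders are of Wiberg's kind, in the IAO basis and the charges are IAO charges, at B3LYP-D3(BJ)/ma-def2-SVP (with p functions on hydrogen). We start with the chloro case: C9-N1 has covered 24% of the way to its product bond order at the transition state of the 4-chlorophenyl member, C9-C8 has covered 40% of the way to its product bond order, and N1-Cl5 has covered 66% of the way to its product bond order. The cyano case goes beside it: C9-N1 has covered 25% of the way to its product bond order at the transition state of the 4-cyanophenyl member, C9-C8 has covered 41% of the way to its product bond order, and N1-Cl5 has covered 66% of the way to its product bond order. Now the trifluoromethyl case: N1-Cl5 is further along than C9-N1 at the transition state of the 4-(trifluoromethyl)phenyl member, and at the transition state of the 4-(trifluoromethyl)phenyl member, N1-Cl5 is further along than C9-C8. As for the position of the transition state on the path, the transition state is central in all six members.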